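Which bonds have to be made and broken in `c1coc([Se:1]c2ncco2)n1.C[C:5](=[O:6])[O:7][OH:4]>>c1coc([Se:1](c2ncco2)=[O:4])n1.C[C:5]([OH:6])=[O:7]`, and what is each molecule on the two sides?

The step drawn here, read from left to right, is an oxidation of a selenide to the selenoxide by a peracid.

Two bonds have to be made, Se1-O4 and H4-O6, and two have to be broken, O4-H4 and O4-O7. Take the left side to begin with. The selenide has Se1 as its centre, bonded to two carbons and to nothing else. Each of those carbons belongs to an oxazole ring. An oxazole is a five-membered ring of three carbons, one oxygen and one nitrogen. In both rings, the carbon that carries the selenium stands between the ring oxygen and the ring nitrogen.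

Its partner is the peracid, here peracetic acid. A methyl group sits on C5, and C5 carries O6 through a double bond. From C5 the chain runs on through O7 to O4, and O4 ends it with H4. O4 has O7 and H4 as its only neighbours.

Now the right side. The selenoxide has O4 on Se1, drawn with a double bond, and O4 has left O7. Se1 has three neighbours here, the two ring carbons and O4, and no formal charge is drawn on either atom. The other product is acetic acid. H4 passes from O4 to O6, which becomes the hydroxyl oxygen on C5. O7, the atom that held O4 in the peracid, is the carbonyl oxygen of the acid. O7-C5 rises to a double bond, and C5-O6 drops to a single bond.

Reaction energies are differences between the separate, relaxed molecules of the two sides; the geometries come from B3LYP-D3(BJ)/def2-SVP and stay the same at both levels; all energies are electronic energies in the gas phase. This step's reaction energy reads -13.5 kcal/mol at B3LYP-D3(BJ)/def2-SVP and -19.1 kcal/mol at ωB97M-V/def2-TZVP; that is a shift of -5.6 kcal/mol. For this class (47 counted steps), the median shift is -5.1 kcal/mol, with eight of ten between -6.0 kcal/mol and -3.7 kcal/mol; this step is among those counted and lies inside that span. As to a further step of the class, take 5.1 kcal/mol off its reaction energy at B3LYP-D3(BJ)/def2-SVP to estimate the one at ωB97M-V/def2-TZVP, with a margin of 1.4 kcal/mol, as far as that span reaches from the median; that margin is on the change of level alone. For this step the rule yields -13.5 kcal/mol less 5.1 kcal/mol, that is -18.6 kcal/mol, where ωB97M-V/def2-TZVP gives -19.1 kcal/mol; the difference, 0.5 kcal/mol, is inside the margin; the rule aside, 5.6 kcal/mol separates the value at B3LYP-D3(BJ)/def2-SVP from the value at ωB97M-V/def2-TZVP.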